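`O=[N+]([O-])c1ccc([C:5]#[N+:7][CH2-:2])cc1.N#CC[N:6]=[CH2:9]`

C5-C9 and C2-N6 are the two bonds that have to be made in `O=[N+]([O-])c1ccc([C:5]#[N+:7][CH2-:2])cc1.N#CC[N:6]=[CH2:9]>>N#CC[N:6]1[CH2:2][N:7]=[C:5](c2ccc([N+](=O)[O-])cc2)[CH2:9]1`.

As drawn, from left to right, this step is a 1,3-dipolar cycloaddition of a nitrile ylide to an imine.

What is the left-hand molecule, `[CH2-:2][N+:7]#[C:5]c1ccc([N+](=O)[O-])cc1`? It is the nitrile ylide, a chain of three atoms running C5, N7, C2, with a triple bond at its C5 end. As drawn, N7 carries a formal plus charge and C2 a formal minus charge.

What sits at the ends of that chain? C5 carries a benzene ring with a nitro group in the para position. C2 is a methylene end with two hydrogens.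

What is its partner, `[CH2:9]=[N:6]CC#N`? It is the imine, with a double bond C9-N6. C9 is a methylene end with two hydrogens, and N6 carries a methylene group that bears a cyano group.

Which ends meet? C5-C9 forms between the aryl-bearing end of the chain and the imine carbon. C2-N6 forms between the methylene end of the chain and the imine nitrogen.

What is gone on the product side? C9-N6 drops to a single bond. The triple bond of the chain stands there as a double bond, and the formal charges at N7 and C2 are absent.

What does the right-hand side hold? It holds one molecule, `N#CC[N:6]1[CH2:2][N:7]=[C:5](c2ccc([N+](=O)[O-])cc2)[CH2:9]1`, with a ring of five atoms, two of them nitrogen. By the labels, that ring runs N6, C2, N7, C5, C9 and closes back on N6.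

Everything here is at B3LYP-D3(BJ)/def2-SVP in the gas phase, the geometries and harmonic frequencies too; the class is one in which two molecules become one; both reaction energies are differences between the separate, relaxed molecules of the two sides, product side less reactant side; each species counts as an ideal gas at 1 atm, 298.15 K; what is called the entropy term is minus the temperature times the change of entropy: plus where entropy is lost, minus where it is gained.

The electronic reaction energy of this step, -66.2 kcal/mol, becomes -46.6 kcal/mol in free energy: the correction amounts to +19.6 kcal/mol.

The entropy term, taken alone, is +15.2 kcal/mol: joining two molecules into one turns translation and rotation into vibration; zero-point energy and thermal enthalpy make up the other +4.4 kcal/mol of the correction.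

For the 30,148 computed steps of whatever class in which two molecules become one, the largest with 28 non-hydrogen atoms, the middle one of the corrections is +18.1 kcal/mol; four in five stay between +16.0 kcal/mol and +19.8 kcal/mol; without a class to go by, the rule by the count of molecules gives the estimate: the electronic reaction energy plus 18.1 kcal/mol, with a margin of 2.1 kcal/mol. The margin is too narrow for some kinds of joining, though, whose correction is only about 15 kcal/mol.

In this class by itself 46 steps are counted: a median correction of +19.3 kcal/mol, with four in five from +18.7 kcal/mol to +20.1 kcal/mol; this step lies inside that range.

The reaction energy in free energy of a further step of this class is estimated as its electronic reaction energy plus 19.3 kcal/mol, the margin being 0.8 kcal/mol, and at least four in five of the counted corrections lie that near the median; both margins are on the correction between the two kinds of energy, neither on the level's own error.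

This step by the count of molecules: -48.1 kcal/mol, against -46.6 kcal/mol from the calculation, a gap of 1.5 kcal/mol, inside the count's margin of 2.1 kcal/mol.

By the class's rule the estimate is -66.2 kcal/mol plus 19.3 kcal/mol, or -46.9 kcal/mol: a gap of 0.3 kcal/mol to the computed -46.6 kcal/mol, inside that rule's margin of 0.8 kcal/mol; here the class's rule comes nearer.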